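Which bonds have to be made and which broken can be read from the reaction as drawn: `Fc1ccc([C:2]#[N+:9][CH2-:5])cc1.COB(OC)[C:7]#[CH:3]>>COB(OC)[C:7]1=[CH:3][C:2](c2ccc(F)cc2)=[N:9][CH2:5]1`. As drawn, from left to right, this step is a 1,3-dipolar cycloaddition of a nitrile ylide to an alkyne. Two new bonds are needed, C2-C3 and C5-C7, each joining a carbon of one molecule to a carbon of the other, and no atom leaves either molecule. The nitrile ylide is a three-atom chain running from C2 through N9 to C5, with a triple bond between the carbon and nitrogen at one end. N9 bears a formal positive charge and C5 a formal negative charge. C2 bears a benzene ring with fluorine in the para position, and C5 is a methylene end with two hydrogens. The second molecule is a terminal alkyne: C3 bears the hydrogen, and C7 bears a dimethoxyboryl group, in which boron holds two methoxy groups. The pairing as drawn joins the hydrogen-bearing C3 to the aryl-bearing C2, and the boron-bearing C7 to the methylene carbon C5. The product is one neutral molecule containing a five-membered ring of four carbons and one nitrogen. C3-C7, the triple bond of the alkyne, is a double bond in that ring. The carbon-nitrogen triple bond of the ylide is likewise a double bond there. The formal charges on N9 and C5 are absent from the product, and C5 is now a ring methylene group. The geometries, the harmonic frequencies and the energies all come from one level, B3LYP-D3(BJ)/def2-SVP in the gas phase; the two reaction energies told here are taken between the separate, relaxed molecules of the two sides, as the product side's energy less the reactant side's; the class is one in which two molecules become one; each species counts as an ideal gas at 1 atm, 298.15 K. This step's reaction energy is -89.2 kcal/mol in electronic energy and -70.4 kcal/mol in free energy: a correction of +18.8 kcal/mol. Two molecules end as one, so free motion has turned into vibration: the entropy term alone comes to +14.7 kcal/mol; the remaining +4.1 kcal/mol of the correction comes from zero-point energy and thermal enthalpy. For the 22,021 computed steps of whatever class in which two molecules become one, the largest with 28 non-hydrogen atoms, the corrections centre on a median of +18.1 kcal/mol, with four in five between +16.1 kcal/mol and +19.7 kcal/mol; so a step of no known class is estimated by its electronic reaction energy plus 18.1 kcal/mol, with 2.0 kcal/mol as the margin. That count is mostly of cycloadditions, though, and a whole class of any kind can lie outside its margin, often at about 15 kcal/mol. Narrowed to this class (296 counted steps) the median correction is +19.5 kcal/mol and four in five fall between +18.7 kcal/mol and +20.5 kcal/mol; this step lies inside that range. To estimate the reaction energy in free energy of a further step of this class, add 19.5 kcal/mol to its electronic reaction energy and allow 1.0 kcal/mol (how far that range reaches from its median); the margins told here describe the correction's spread, not the reaction energy's accuracy. Here the rule by the count of molecules yields -71.1 kcal/mol and the calculation -70.4 kcal/mol: a gap of 0.7 kcal/mol, inside that rule's margin of 2.0 kcal/mol. Worked with the class's median, -89.2 kcal/mol plus 19.5 kcal/mol comes to -69.7 kcal/mol, 0.7 kcal/mol from the computed -70.4 kcal/mol, inside the class's margin of 1.0 kcal/mol; on this step neither rule is the closer.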